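The reactant `[N:2]#[C:9][CH:8](N)[C:6](N)=O` carries three groups on one carbon, C8: an amino group, the cyano group made of C9 and N2, and a primary amide group whose carbonyl carbon is C6. With labels on the reacting atoms it is written `N[C:6](=O)[CH:8](N)[C:9]#[N:2]`. In the product `N[C:6](=O)[N:2]=[C:9]=[CH:8]N` the carbonyl carbon sits on N2, and C8 keeps its hydrogen and its amino group. Two bonds change their connectivity: C6-N2 forms and C8-C6 breaks. Along the chain between them, C8-C9 rises to a double bond, while C9-N2 goes from the drawn triple bond to a double bond. The reacting atoms C6, C8, C9 and N2 form a ring of four atoms at the transition state, so the amide group as a whole migrates from one end of a three-atom chain to the other.

From the structures alone, the forecaster reasoned that a four-membered cyclic arrangement should be costly. It reasoned that the lone pair on N2 lies along the axis of the cyano group, so that the cyano group would have to deform before bonding could begin. On these two grounds a high barrier was expected. The forecaster pictured N2 as the attacking atom and C6 as the atom attacked, as in an addition to a carbonyl group. It thought that the carbonyl carbon could take up the incoming lone pair while its bond to C8 was still intact, so that the new bond should change ahead of the breaking one. The forecaster concluded that an addition phase would be followed by a fragmentation phase, through one transition state. It judged the product to be the less stable isomer, so that the transition state should lie toward the product side.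

For the numbers that follow, the level is B3LYP-D3(BJ)/def2-SVP in the gas phase and the energies are given in electronic energy, unless something else is named; a barrier is counted from the minimum at the reactant end of the path; bond orders are Wiberg bond orders in the IAO basis. The place to look at near the start of the bond changes is the pair of contacts that C6 has to C8 and to N2: 25% into the stretch of the path in which the bonds change, the electronic energy at B3LYP-D3(BJ)/def2-SVP in the gas phase stands at 51.9 kcal/mol above the minimum at the reactant end of the path; C6-N2 is 2.63 Å long (bond order 0.08), C8-C6 is 2.05 Å long (0.48). The same two contacts are then worth a look at the end of the stretch, where the amide group has arrived at its new position: 100% into that stretch the energy stands at 43.4 kcal/mol; C6-N2 is 1.52 Å long (bond order 0.85), C8-C6 is 2.77 Å long (0.04).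

Between these two points lies the top of the path. Its location is given directly: the transition state lies at 74% of the stretch of the path in which the bonds change. On that position, the blind forecast that the transition state would be late holds: judged by how far the bond changes have come, the transition state is late. At the top itself the two contacts of C6 can be set against each other: at the transition state, C8-C6 is further along than C6-N2. As to the sequence along the whole path, the blind forecast that C6-N2 would change before C8-C6 along the path does not hold: along the path C8-C6 changes before C6-N2. The forecast that the path would run in two stages holds: the path runs in two stages through a single transition state, with no minimum between them.

What remains is the height of the climb. The path's own energies yield a 76.9 kcal/mol barrier in electronic energy above the minimum at the reactant end of the path at B3LYP-D3(BJ)/def2-SVP in the gas phase. A single-point energy on the same geometries gives an 84.8 kcal/mol barrier in electronic energy above the minimum at the reactant end of the path at ωB97M-V/def2-TZVP//B3LYP-D3(BJ)/def2-SVP in the gas phase. Concerning the height, the blind forecast of 50.0 kcal/mol for the barrier in electronic energy above the minimum at the reactant end of the path at B3LYP-D3(BJ)/def2-SVP in the gas phase was 26.9 kcal/mol too low.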